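Bonds first, and for those we want the whole step on the board: `C[N:4]=[N+:3]=[N-:7].C[C:5]#[C:2]c1ccco1>>C[n:4]1[n:3][n:7][c:2](-c2ccco2)[c:5]1C`. We have to make two bonds, N4-C5 and N7-C2, and the drawing marks none as breaking outright. Let us walk along the azide on the left. A methyl group stands on N4, N3 in the middle carries the formal plus charge, and N7 at the end of the chain carries the formal minus charge. In the alkyne, C5 carries a methyl group and C2 carries the furan ring. Now we join the ends: N4 goes to C5, N7 goes to C2, and the atoms N4, N3, N7, C2 and C5 close into the five-membered ring of the product. The methyl groups stay on N4 and C5, and the furan ring stays on C2. The bonds N4-N3, N3-N7 and C5-C2 lie inside that ring.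

As drawn, from left to right, this step is a 1,3-dipolar cycloaddition of an azide to an alkyne.

Any barrier we write next to this arrow is a barrier at some level. We locate the saddle point and the minima on both sides at B3LYP-D3(BJ)/def2-SVP, and every other level we use is a single point on those geometries. That leaves us some questions for the board. How high is the barrier at the geometry's own level? What does another basis set give for this saddle point? What does another functional give? And how far does each of those numbers lie from the first?

The setting, unless another is named: electronic energy, B3LYP-D3(BJ)/def2-SVP, the gas phase, with a barrier measured from the separated molecules.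

Our starting number is a barrier that comes to 16.4 kcal/mol in electronic energy above the separated molecules at B3LYP-D3(BJ)/def2-SVP in the gas phase. Now we swap the basis set, and on the same geometries we get a barrier that comes to 15.5 kcal/mol in electronic energy above the separated molecules at B3LYP-D3(BJ)/6-31G(d)//B3LYP-D3(BJ)/def2-SVP in the gas phase. Then we return to the basis set of the geometry and change the functional, which brings a barrier that comes to 16.2 kcal/mol in electronic energy above the separated molecules at PBE0-D3(BJ)/def2-SVP//B3LYP-D3(BJ)/def2-SVP in the gas phase.

Now the reaction energies. We begin again with the geometry's own level, and the calculation has a reaction energy that comes to -75.1 kcal/mol in electronic energy between the separate, relaxed molecules of the two sides at B3LYP-D3(BJ)/def2-SVP in the gas phase. The other basis set, on the same geometries, yields a reaction energy that comes to -75.7 kcal/mol in electronic energy between the separate, relaxed molecules of the two sides at B3LYP-D3(BJ)/6-31G(d)//B3LYP-D3(BJ)/def2-SVP in the gas phase. The other functional, on those geometries too, yields a reaction energy that comes to -84.3 kcal/mol in electronic energy between the separate, relaxed molecules of the two sides at PBE0-D3(BJ)/def2-SVP//B3LYP-D3(BJ)/def2-SVP in the gas phase.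

Back to the barrier, and to our last question, taken in the same order. For the change of basis set, going from B3LYP-D3(BJ)/def2-SVP to B3LYP-D3(BJ)/6-31G(d)//B3LYP-D3(BJ)/def2-SVP, in electronic energy in the gas phase, moves the barrier, counted from the separated molecules, by 0.9 kcal/mol: the two values count as about the same. For the change of functional, going from B3LYP-D3(BJ)/def2-SVP to PBE0-D3(BJ)/def2-SVP//B3LYP-D3(BJ)/def2-SVP, in electronic energy in the gas phase, moves the barrier, counted from the separated molecules, by 0.2 kcal/mol: the two values count as about the same.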